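The forecaster could see the two drawn molecules, the product, the list of bonds that change, and the level and medium of the calculation; no energy, no length and no bond order was available to it. The reaction is `C=[CH:5]C.CN[C:9]#[CH:6]>>C=[C:5](C)[C:9](NC)=[CH2:6]`. Partner A is `C=[CH:5]C`, which bears C5 and H5, and partner B is `[CH:6]#[C:9]NC`, which bears C6 and C9. Read off the drawings, C5 is the inner carbon of the alkene and carries a methyl group and H5. C9 is the alkyne carbon that carries the methylamino group, and C6 is the terminal alkyne carbon. In the product C5 is joined to C9, and the former H5 stands on C6. C9-C5 forms, C6-H5 forms, and C5-H5 breaks. The drawn triple bond between C9 and C6 becomes a double bond, while the double bond of the alkene stays where it is drawn. The four reacting atoms C5, H5, C6 and C9 close a ring of four atoms at the transition state.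

From these structures the forecaster reasoned that a small cyclic arrangement of this kind would be costly to reach. It reasoned that breaking a vinylic carbon-hydrogen bond would add to the cost. The forecaster thought that the amino group would push electron density toward C6, so that C6 could take up the hydrogen in a proton-like way. It reasoned that C9 would then be the end that welcomes C5, and that the methyl group would help the alkene slightly. These effects were expected to bring the barrier down somewhat, but the forecaster judged that they could not make the step cheap. For the geometry, the forecaster pictured the hydrogen roughly midway between C5 and C6, and it guessed the length of the new bond to C6 from that. The new carbon-carbon bond was expected to be stretched beyond a normal single bond yet clearly engaged. Both forming bonds were thought to have progressed, so the forecaster concluded that the transition state would lie in the middle of the path.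

The geometry comes first. The optimised saddle point has a C6-H5 distance of 1.98 Å at the transition state, against a C6-H5 distance of 1.09 Å at the product end of the path. The blind forecast of 1.50 Å for C6-H5 at the transition state is 0.48 Å shorter than the calculated value. The hydrogen is still close to its original carbon, with a C5-H5 distance of 1.22 Å, set beside a C5-H5 distance of 1.10 Å at the reactant end of the path. For the carbon-carbon contact the calculation finds a C9-C5 distance of 1.76 Å at the transition state, and the finished bond shows a C9-C5 distance of 1.49 Å at the product end of the path. On this second length, the blind forecast of 2.10 Å for C9-C5 at the transition state is 0.34 Å longer than the calculated value.

Lengths alone do not tell how much bonding there is, and for that a convention is needed: charges are IAO charges and bond orders are Wiberg bond orders in the IAO basis, at B3LYP-D3(BJ)/def2-SVP. C9-C5 stands at 58% of its change in bond order at the transition state, and C5-H5 stands at 49% of its change in bond order. C6-H5 stands at 6% of its change in bond order. As for the sequence, along the path C6-H5 lags behind C9-C5, and along the path C6-H5 lags behind C5-H5. Along the path the bonds change in one stage. The alkyne bond keeps a bond order of 1.76 for C9-C6 at the transition state. H5 carries 0.14 e on H5 at the reactant end of the path and 0.30 e on H5 at the transition state; C6 carries -0.32 e on C6 at the reactant end of the path and -0.49 e on C6 at the transition state. Between the molecules, partner A has given up 0.36 e of charge at the transition state. The three forming and breaking bonds have made 37% of their change in bond order on average at the transition state. Where the saddle point lies on the path is then settled: the blind forecast that the transition state would be central does not hold: this is an early transition state.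

What remains is the height of the climb. For the energies, what follows is electronic energy at ωB97M-V/def2-TZVP on geometries from B3LYP-D3(BJ)/def2-SVP in the gas phase wherever nothing else is named, with each barrier counted from the complex of the two partners. A split of the barrier into the cost of deforming each molecule and their mutual interaction is available from the separated molecules: the 21.1 kcal/mol of electronic energy to distort partner A, the 54.4 kcal/mol of electronic energy to distort partner B and the electronic interaction energy of -9.1 kcal/mol between them add up to the barrier of 66.4 kcal/mol in electronic energy above the separated molecules at B3LYP-D3(BJ)/def2-SVP in the gas phase. Of the two deformations, the electronic distortion energy of partner A at B3LYP-D3(BJ)/def2-SVP in the gas phase, 21.1 kcal/mol, is smaller than that of partner B, 54.4 kcal/mol. The step as a whole has a -44.0 kcal/mol reaction energy in electronic energy between the minima at the two ends of the path at ωB97M-V/def2-TZVP//B3LYP-D3(BJ)/def2-SVP in the gas phase. Counted from the complex, the computed result is a barrier of 72.8 kcal/mol in electronic energy above the complex of the two partners at ωB97M-V/def2-TZVP//B3LYP-D3(BJ)/def2-SVP in the gas phase. The blind forecast of 45.0 kcal/mol for the barrier in electronic energy above the complex of the two partners at ωB97M-V/def2-TZVP//B3LYP-D3(BJ)/def2-SVP in the gas phase lies 27.8 kcal/mol under the calculated value.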